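`CO[C:6](=[CH2:2])[O:8][CH2:9][C:4]#[C:7]c1ccccc1`

The carbon C6 carries a methoxy group and the oxygen O8, and it is doubly bonded to the methylene end C2. From O8 a methylene group, C9, leads to the alkyne carbon C4, and the phenyl ring sits on the other alkyne carbon, C7. The reaction as drawn is `CO[C:6](=[CH2:2])[O:8][CH2:9][C:4]#[C:7]c1ccccc1>>CO[C:6]([CH2:2][C:7](c1ccccc1)=[C:4]=[CH2:9])=[O:8]`. The step drawn here, read from left to right, is a propargyl Claisen-type [3,3]-sigmatropic rearrangement to an allene. In the same step C2-C7 forms and O8-C9 breaks. Meanwhile C6-O8 rises to a double bond, C2-C6 drops to a single bond, C4-C7 drops from a triple to a double bond and C9-C4 rises to a double bond. The product carries the allene across C7, C4 and C9, and C6 now belongs to an ester group. At the transition state the reacting atoms form a ring of six atoms.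

The forecaster reasoned that the methoxy group on C6 would make C2 electron rich and would stabilize the carbonyl developing at O8. It reasoned that the phenyl ring on C7 would delocalize the radical-like or anionic character acquired there. The forecaster thought that bending the alkyne and building the allene would work against the step. It expected a barrier somewhat below that of a plain vinyl ether rearrangement. The forecaster reasoned that trading an enol ether for an ester carbonyl would be strongly downhill. It expected the allene penalty and the lost alkyne conjugation to eat back a portion of that, and it expected the conjugation of the ring with the allene to return some.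

For the energies, here the level is ωB97M-V/def2-TZVP//B3LYP-D3(BJ)/def2-SVP in the gas phase, energies are told in electronic energy and a barrier is measured from the reactant at its lowest located minimum, save where something else is named. The calculation finds a 27.2 kcal/mol barrier above the reactant at its lowest located minimum, in electronic energy at ωB97M-V/def2-TZVP//B3LYP-D3(BJ)/def2-SVP in the gas phase. Concerning the height of this climb, the blind forecast of 27.0 kcal/mol for the barrier in electronic energy above the reactant at its lowest located minimum at ωB97M-V/def2-TZVP//B3LYP-D3(BJ)/def2-SVP in the gas phase proved 0.2 kcal/mol too low, which counts as a hit.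

The kind of energy can now be varied. With the zero-point term included, the step has a 25.3 kcal/mol barrier above the reactant at its lowest located minimum, in electronic energy with zero-point energy at ωB97M-V/def2-TZVP//B3LYP-D3(BJ)/def2-SVP in the gas phase. Enthalpy gives a 25.1 kcal/mol barrier above the reactant at its lowest located minimum, in enthalpy at ωB97M-V/def2-TZVP//B3LYP-D3(BJ)/def2-SVP in the gas phase. The free energy of activation is the free-energy difference between the saddle point and the reactant, the quantity that enters the rate constant of the step. Its value here is a 26.7 kcal/mol barrier above the reactant at its lowest located minimum, in free energy (harmonic, 1 atm) at ωB97M-V/def2-TZVP//B3LYP-D3(BJ)/def2-SVP in the gas phase. Treating the low modes apart gives a 25.8 kcal/mol barrier above the reactant at its lowest located minimum, in free energy (low modes after Grimme, 1 atm) at ωB97M-V/def2-TZVP//B3LYP-D3(BJ)/def2-SVP in the gas phase. The other standard state gives a 26.7 kcal/mol barrier above the reactant at its lowest located minimum, in free energy (harmonic, 1 M) at ωB97M-V/def2-TZVP//B3LYP-D3(BJ)/def2-SVP in the gas phase and a 25.8 kcal/mol barrier above the reactant at its lowest located minimum, in free energy (low modes after Grimme, 1 M) at ωB97M-V/def2-TZVP//B3LYP-D3(BJ)/def2-SVP in the gas phase.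

The level of theory comes next. With the saddle point and the minima on both sides kept as optimised at B3LYP-D3(BJ)/def2-SVP, the barrier in electronic energy above the reactant at its lowest located minimum in the gas phase comes to 22.5 kcal/mol at B3LYP-D3(BJ)/def2-SVP, 27.9 kcal/mol at M06-2X/6-311+G(d,p), 23.6 kcal/mol at PBE0-D3(BJ)/def2-TZVP, 27.6 kcal/mol at ωB97X-D/def2-TZVP and 27.2 kcal/mol at ωB97M-V/def2-TZVP. Taken one at a time, from B3LYP-D3(BJ)/def2-SVP to PBE0-D3(BJ)/def2-TZVP//B3LYP-D3(BJ)/def2-SVP the barrier, counted from the reactant at its lowest located minimum, rises by 1.1 kcal/mol; both barriers are in electronic energy in the gas phase. In the same comparison, from B3LYP-D3(BJ)/def2-SVP to ωB97X-D/def2-TZVP//B3LYP-D3(BJ)/def2-SVP the barrier, counted from the reactant at its lowest located minimum, rises by 5.1 kcal/mol; both barriers are in electronic energy in the gas phase. The third comparison is that from B3LYP-D3(BJ)/def2-SVP to M06-2X/6-311+G(d,p)//B3LYP-D3(BJ)/def2-SVP the barrier, counted from the reactant at its lowest located minimum, rises by 5.4 kcal/mol; both barriers are in electronic energy in the gas phase.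

The step ends at the allene. The path has a -40.1 kcal/mol reaction energy between the minima at the two ends of the path, in electronic energy at ωB97M-V/def2-TZVP//B3LYP-D3(BJ)/def2-SVP in the gas phase. The step has a -38.1 kcal/mol reaction energy between the reactant and the product, each at its lowest located minimum, in electronic energy at ωB97M-V/def2-TZVP//B3LYP-D3(BJ)/def2-SVP in the gas phase. The geometry's own level gives a -41.2 kcal/mol reaction energy between the minima at the two ends of the path, in electronic energy at B3LYP-D3(BJ)/def2-SVP in the gas phase. The blind forecast of -25.0 kcal/mol for the reaction energy in electronic energy between the reactant and the product, each at its lowest located minimum at ωB97M-V/def2-TZVP//B3LYP-D3(BJ)/def2-SVP in the gas phase proved 13.1 kcal/mol too high.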